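I read the drawing. The reaction is `C[CH2:8][OH:1].CC(C)O[C@@H](C)[CH:7]=[O:3]>>C[CH:8]=[O:1].CC(C)O[C@@H](C)[CH2:7][OH:3]`. C8 carries a methyl group, the hydroxyl oxygen O1 and H8. H1 sits on O1. C7 is an aldehyde carbon, double-bonded to O3. Next to C7 stands a carbon that bears a methyl group and an isopropoxy group.

That fixes the changes. H8-C8 breaks and H8-C7 forms. O1-H1 breaks and H1-O3 forms. So two bonds form and two break. C8-O1 rises to a double bond. C7-O3 drops to a single bond. As drawn, from left to right, this step is an uncatalysed transfer of two hydrogens from an alcohol to a carbonyl group.

Next comes what one would expect from these structures. The forecaster reasoned that a hydride moving between two carbons would be expensive with no metal or acid to polarize the carbonyl. It reasoned that the donating carbon would have to build up positive character while the receiving carbon would be only modestly electrophilic. The forecaster judged the proton shift between the two oxygens to be the easy part. It expected O3 to become basic as electron density flowed into the carbonyl. The forecaster expected H1-O3 to change before H8-C7. The forecaster reasoned that a step close to thermoneutral would put its transition state at the centre. It expected the path to run in one stage with no hidden intermediate.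

Now I turn to the calculation. I fix the terms. Here the level is B3LYP-D3(BJ)/def2-SVP in the gas phase, energies are told in electronic energy and a barrier is measured from the complex of the two partners, save where something else is named. By bond order is meant the Wiberg bond order in the IAO basis.

The two bonds I watch are H8-C7 and H1-O3. 25% into the stretch of the path in which the bonds change, the electronic energy at B3LYP-D3(BJ)/def2-SVP in the gas phase stands at 15.7 kcal/mol above the complex of the two partners; H8-C7 is 1.67 Å long (bond order 0.12), H1-O3 is 1.52 Å long (0.14), H8-C8 is 1.12 Å long (0.81), O1-H1 is 0.98 Å long (0.73).

Where does the transition state lie? The transition state is reached at 48% of the stretch of the path in which the bonds change. As to its position, the blind forecast that the transition state would be central holds: the four forming and breaking bonds have made 49% of their change in bond order at the transition state, on average: by that measure (under 40% early, over 60% late) it is central; where it lies on the way, in per cent of the stretch, is another measure.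

How high is that saddle? The calculation gives a barrier of 32.6 kcal/mol in electronic energy above the complex of the two partners at ωB97M-V/def2-TZVP//B3LYP-D3(BJ)/def2-SVP in the gas phase. On the path itself I take a barrier of 27.0 kcal/mol in electronic energy above the complex of the two partners at B3LYP-D3(BJ)/def2-SVP in the gas phase. The blind forecast of 37.0 kcal/mol for the barrier in electronic energy above the complex of the two partners at B3LYP-D3(BJ)/def2-SVP in the gas phase was 10.0 kcal/mol too high.

Do the bonds change together or one after the other? Along the path H8-C8 and O1-H1 change together. H8-C8 and H8-C7 are about equally far along at the transition state, and H1-O3 and O1-H1 are about equally far along at the transition state. On the sequence of the two forming bonds, the blind forecast that H1-O3 would change before H8-C7 along the path stays open: the calculation does not settle it.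

The forecast that the path would run in one stage holds: the path has a single stage.

Now I check the two breaking bonds, H8-C8 and O1-H1, with H8-C7 and H1-O3 beside them. 96% into the stretch of the path in which the bonds change, the electronic energy at B3LYP-D3(BJ)/def2-SVP in the gas phase stands at 6.2 kcal/mol above the complex of the two partners; H8-C7 is 1.11 Å long (bond order 0.89), H1-O3 is 0.98 Å long (0.77), H8-C8 is 1.95 Å long (0.04), O1-H1 is 1.66 Å long (0.10). The path goes on beyond the point at 96% of that stretch: the energy there is still 7.6 kcal/mol above the minimum at the product end of the path. The step comes out with a -1.4 kcal/mol reaction energy in electronic energy between the minima at the two ends of the path at B3LYP-D3(BJ)/def2-SVP in the gas phase.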